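`O=c1o[cH:1][cH:6][cH:2][cH:4]1.CC(=O)[C:7](C)=[CH2:8]`

Which bonds have to be made and broken at C4, C8, C1 and C7 in `O=c1o[cH:1][cH:6][cH:2][cH:4]1.CC(=O)[C:7](C)=[CH2:8]>>CC(=O)[C@:7]1(C)[C@H:1]2OC(=O)[C@H:4]([CH:2]=[CH:6]2)[CH2:8]1`?

The step drawn here, read from left to right, is a Diels-Alder reaction of a 2-pyrone with an alkene.

Two bonds form: C4-C8 and C1-C7 are new on the product side. No bond breaks. C6-C1 drops to a single bond, C4-C2 drops to a single bond, and C8-C7 drops to a single bond. C2-C6 rises to a double bond.

What are the two molecules on the left? The first is a ring of five carbons and one oxygen, with a carbonyl group on a carbon beside that oxygen. The alkene is a ketone whose carbonyl carbon bears a methyl group and the alkene carbon C7.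

What sits at the reacting atoms? C1 carries one hydrogen and the ring oxygen. C4 carries one hydrogen and the ring carbonyl carbon. C7 carries a methyl group and an acetyl group. C8 is a methylene end with two hydrogens.

What is the one molecule on the right? It is a bicyclic lactone with C1 and C4 as bridgeheads. Three bridges of two atoms join them: C6 with C2, C7 with C8, and the ring oxygen with the carbonyl carbon.

All energies are electronic energies in the gas phase; a reaction energy is the difference between the separate, relaxed molecules of the two sides; only the level of the energy changes: the geometries are those of B3LYP-D3(BJ)/def2-SVP.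

From B3LYP-D3(BJ)/def2-SVP to B3LYP-D3(BJ)/def2-TZVP this step's reaction energy goes from -22.0 kcal/mol to -15.4 kcal/mol, a shift of +6.6 kcal/mol.

For this class (317 counted steps), the median shift is +7.0 kcal/mol and eight of ten fall between +6.2 kcal/mol and +8.4 kcal/mol; this step, one of those counted, lies inside that span.

For a further step in this class, the estimate of the reaction energy at B3LYP-D3(BJ)/def2-TZVP is the value at B3LYP-D3(BJ)/def2-SVP plus 7.0 kcal/mol, usually to within 1.4 kcal/mol, as far as that span reaches from the median; that margin is on the change of level alone.

For this step the rule yields -22.0 kcal/mol plus 7.0 kcal/mol, that is -15.0 kcal/mol, where B3LYP-D3(BJ)/def2-TZVP gives -15.4 kcal/mol, a gap of 0.4 kcal/mol, inside the margin.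

How often such an estimate holds was counted on some computed cases of the class; for further cases it may hold less often.

B3LYP-D3(BJ)/def2-TZVP puts this step's reaction energy too high: on the same geometries ωB97M-V/def2-TZVP gives -27.9 kcal/mol.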